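How high is the barrier of the step `FC(F)(F)c1ccc(-[c:3]2[n:2][n:8][cH:4][n:10][n:9]2)cc1.CO[C:6]#[CH:11]>>CO[C:6]1=[CH:11][C@@:3]2(c3ccc(C(F)(F)F)cc3)[N:2]=[N:8][C@@H:4]1[N:10]=[N:9]2`, and what does its number depend on?

On the ring, C3 carries the aryl group with its trifluoromethyl substituent and C4 carries a hydrogen, and each of these two carbons has two ring nitrogens as neighbours. On the alkyne, C6 carries the methoxy group and C11 carries a hydrogen. C3-C11 and C4-C6 are the two bonds that form, so the alkyne bridges C3 and C4. In the product, N2-N8 and N9-N10 rise to double bonds, and C6-C11 drops from a triple to a double bond. The step drawn here, read from left to right, is a Diels-Alder reaction of an azine with an alkyne.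

The forecaster reasoned that the ring with its four nitrogens had a low-lying empty orbital. The forecaster reasoned that the methoxy group on C6 raised the filled orbital of the alkyne. That match should ease the step. The forecaster judged the pairing of C11 with C3 to be the weaker electronic match. It expected a barrier somewhat above the best possible one. The forecaster reasoned that dearomatising the ring should cost little, and it expected the change at the triple bond to release energy.

A number needs a convention, and here the level is ωB97M-V/def2-TZVP//B3LYP-D3(BJ)/def2-SVP in the gas phase, energies are told in electronic energy and a barrier is measured from the separated molecules, save where something else is named. The calculation gives a barrier of 15.7 kcal/mol in electronic energy above the separated molecules at ωB97M-V/def2-TZVP//B3LYP-D3(BJ)/def2-SVP in the gas phase. The blind forecast of 20.0 kcal/mol for the barrier in electronic energy above the separated molecules at ωB97M-V/def2-TZVP//B3LYP-D3(BJ)/def2-SVP in the gas phase came out 4.3 kcal/mol too high.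

The separated molecules are one possible zero; the complex of the two partners is another. The climb then comes out as a barrier of 21.4 kcal/mol in electronic energy above the complex of the two partners at ωB97M-V/def2-TZVP//B3LYP-D3(BJ)/def2-SVP in the gas phase. The distance between the two zeros is a quantity of its own. Counted from the complex of the two partners the barrier in electronic energy at B3LYP-D3(BJ)/def2-SVP in the gas phase is 7.7 kcal/mol higher than counted from the separated molecules. Keep basis-set superposition in mind: with a double-zeta basis, partners that sit close use each other's basis functions, so the complex and the saddle point both come out a few kcal/mol too low relative to the separated molecules.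

The next question concerns the method, with the structures left unchanged. One set of structures, the saddle point and the minima on both sides as optimised at B3LYP-D3(BJ)/def2-SVP, gives a barrier in electronic energy above the separated molecules in the gas phase of 12.6 kcal/mol at B3LYP-D3(BJ)/def2-SVP, 10.9 kcal/mol at B3LYP-D3(BJ)/6-31G(d), 9.5 kcal/mol at PBE0-D3(BJ)/def2-SVP and 15.7 kcal/mol at ωB97M-V/def2-TZVP. Going from B3LYP-D3(BJ)/def2-SVP to B3LYP-D3(BJ)/6-31G(d)//B3LYP-D3(BJ)/def2-SVP, in electronic energy in the gas phase, lowers the barrier, counted from the separated molecules, by 1.7 kcal/mol. Likewise, going from B3LYP-D3(BJ)/def2-SVP to PBE0-D3(BJ)/def2-SVP//B3LYP-D3(BJ)/def2-SVP, in electronic energy in the gas phase, lowers the barrier, counted from the separated molecules, by 3.1 kcal/mol.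

The continuum models of the medium come last. At B3LYP-D3(BJ)/def2-SVP, in electronic energy, a conductor-like polarizable continuum model of acetonitrile in place of the gas phase raises the barrier, counted from the separated molecules, by 1.2 kcal/mol, and at B3LYP-D3(BJ)/def2-SVP, in electronic energy, the SMD (solvation model based on density) continuum model of acetonitrile in place of the gas phase raises the barrier, counted from the separated molecules, by 3.0 kcal/mol. The second medium completes the set. At B3LYP-D3(BJ)/def2-SVP, in electronic energy, a conductor-like polarizable continuum model of toluene in place of the gas phase moves the barrier, counted from the separated molecules, by 0.8 kcal/mol: the two values count as about the same, and at B3LYP-D3(BJ)/def2-SVP, in electronic energy, the SMD (solvation model based on density) continuum model of toluene in place of the gas phase raises the barrier, counted from the separated molecules, by 3.2 kcal/mol.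

That leaves where the step leads. The step has a reaction energy of -40.9 kcal/mol in electronic energy between the minima at the two ends of the path at ωB97M-V/def2-TZVP//B3LYP-D3(BJ)/def2-SVP in the gas phase. The same path shows a reaction energy of -36.3 kcal/mol in electronic energy between the minima at the two ends of the path at B3LYP-D3(BJ)/def2-SVP in the gas phase. The calculation also yields a reaction energy of -46.7 kcal/mol in electronic energy between the separate, relaxed molecules of the two sides at ωB97M-V/def2-TZVP//B3LYP-D3(BJ)/def2-SVP in the gas phase. The blind forecast of -30.0 kcal/mol for the reaction energy in electronic energy between the separate, relaxed molecules of the two sides at ωB97M-V/def2-TZVP//B3LYP-D3(BJ)/def2-SVP in the gas phase came out 16.7 kcal/mol too high.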